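Two cyclopentenes differ in one group. The compound `FC(F)(F)[C:6]1=[CH:1][CH2:5]C[CH2:8]1` carries a trifluoromethyl group on the alkene carbon C6, and `Fc1c(F)c(F)c(C2=CCCC2)c(F)c1F` carries a pentafluorophenyl group at the same place. The reaction, drawn for the trifluoromethyl member, is `FC(F)(F)[C:6]1=[CH:1][CH2:5]C[CH2:8]1>>FC(F)(F)[C:6]1=[CH:8]C[CH:5]=[CH:1]1.[H][H]`. H5-H8 forms, H5-C5 breaks and C8-H8 breaks. C5-C1 rises to a double bond, C6-C8 rises to a double bond and C1-C6 drops to a single bond. The varied group therefore stands on an atom of the changing ring framework, directly beside C8, the carbon that bears H8, and beside C1. The remaining ring carbon stays a methylene on both sides of the equation.

From the structures one would expect the pentafluorophenyl group to be conjugated with the double bond of the reactant and with the diene of the product. The forecaster reasoned that the gain in conjugation along the path should be larger for this member. The forecaster reasoned that the trifluoromethyl group would act by induction alone, with no pi system to share. The forecaster expected the aryl ring to delocalise the diene character developing at the transition state. The forecaster reasoned that conjugative gains would be only partly expressed at that point. The forecaster expected the pentafluorophenyl member to have the lower barrier. It guessed a figure for the gap between the two barriers.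

Unless something else is named, an energy here is an electronic energy at ωB97M-V/def2-TZVP on geometries from B3LYP-D3(BJ)/def2-SVP in the gas phase, and a barrier is counted from the reactant at its lowest located minimum. On the order of the two members, the blind forecast that the pentafluorophenyl member would have the lower barrier holds: the barrier in electronic energy above the reactant at its lowest located minimum at ωB97M-V/def2-TZVP//B3LYP-D3(BJ)/def2-SVP in the gas phase for the trifluoromethyl member, 65.7 kcal/mol, is higher than that for the pentafluorophenyl member, 64.6 kcal/mol. The blind forecast of 1.5 kcal/mol for the gap by which the pentafluorophenyl member would lie below the other, both barriers taken in electronic energy above the reactant at its lowest located minimum at ωB97M-V/def2-TZVP//B3LYP-D3(BJ)/def2-SVP in the gas phase, came out 0.4 kcal/mol too large, which counts as a hit. In the calculation, the barrier in electronic energy above the reactant at its lowest located minimum at ωB97M-V/def2-TZVP//B3LYP-D3(BJ)/def2-SVP in the gas phase of the pentafluorophenyl member lies 1.1 kcal/mol below that of the trifluoromethyl member.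

Each member's transition state now comes under view. The group stands on C6, and C6 is bonded to C8. The bond to ask about now is C8-H8, with H5-C5 beside it, at the other carbon that gives up a hydrogen. H5-C5 at the transition state of the trifluoromethyl member, 1.59 Å, and C8-H8, 1.57 Å, are about the same. For the other group, H5-C5 at the transition state of the pentafluorophenyl member, 1.59 Å, and C8-H8, 1.57 Å, are about the same. The bond orders are of Wiberg's kind, in the IAO basis, at B3LYP-D3(BJ)/def2-SVP. In terms of progress, at the transition state of the trifluoromethyl member, H5-C5 and C8-H8 are about equally far along. Likewise, at the transition state of the pentafluorophenyl member, H5-C5 and C8-H8 are about equally far along. With H5-H8 set beside the two breaking bonds, the two members are about the same in the H5-H8 distance, the H5-C5 distance, the C8-H8 distance, the share of its change in bond order that H5-H8 has made, the share of its change in bond order that H5-C5 has made and the share of its change in bond order that C8-H8 has made, all at the transition state. As for its place on the path, the transition state is central in both members.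

The end of the step comes next: the reaction energy in electronic energy between the separate, relaxed molecules of the two sides at ωB97M-V/def2-TZVP//B3LYP-D3(BJ)/def2-SVP in the gas phase for the trifluoromethyl member, 33.5 kcal/mol, and that for the pentafluorophenyl member, 32.9 kcal/mol, are about the same. The geometry's own functional and basis set remain to be consulted, and there the barrier in electronic energy above the reactant at its lowest located minimum at B3LYP-D3(BJ)/def2-SVP in the gas phase for the pentafluorophenyl member, 61.1 kcal/mol, is lower than that for the trifluoromethyl member, 62.2 kcal/mol.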